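In `C/[C:5](c1ccc([N+](=O)[O-])cc1)=[S+:7]\[O-:3].FC(F)(F)[C:2]#[CH:4]>>C[C@@:5]1(c2ccc([N+](=O)[O-])cc2)[S:7][O:3][CH:4]=[C:2]1C(F)(F)F`, two bonds have to be made, C5-C2 and O3-C4. Neither of the remaining changes is a bond breaking outright: C5-S7 drops to a single bond, and C2-C4 drops from a triple bond to a double bond. The step drawn here, read from left to right, is a 1,3-dipolar cycloaddition of a sulfine (a thiocarbonyl oxide) to an alkyne.

Which groups ride along on these atoms? C5 carries the methyl and nitrophenyl groups, C2 carries the trifluoromethyl group, and C4 carries its hydrogen. The drawn product has a five-membered ring, running from C5 through S7, O3, C4 and C2 back to C5.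

Where do the structures of the calculation come from? The saddle point, where the reacting atoms form a ring of five atoms, and the minima on both sides were optimised at B3LYP-D3(BJ)/def2-SVP in the gas phase. Every other level here is a single point on those structures. That leaves two open questions: how high is the barrier at the level of the optimisation, and what do the other levels give?

Unless something else is named, an energy here is an electronic energy at B3LYP-D3(BJ)/def2-SVP in the gas phase, and a barrier is counted from the separated molecules. In the calculation the step has a barrier of 7.3 kcal/mol in electronic energy above the separated molecules at B3LYP-D3(BJ)/def2-SVP in the gas phase. The two sides of the reaction are separated by a reaction energy in electronic energy between the separate, relaxed molecules of the two sides at B3LYP-D3(BJ)/def2-SVP in the gas phase that comes to -65.2 kcal/mol.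

What part does the dispersion term play in that barrier? At B3LYP-D3(BJ)/def2-SVP, in electronic energy, the D3(BJ) dispersion term lowers the barrier, counted from the separated molecules, by 9.5 kcal/mol.

What remains with the term left out, on the same basis set? The step then has a barrier of 16.8 kcal/mol in electronic energy above the separated molecules at B3LYP/def2-SVP//B3LYP-D3(BJ)/def2-SVP in the gas phase. Its two sides now show a reaction energy in electronic energy between the separate, relaxed molecules of the two sides at B3LYP/def2-SVP//B3LYP-D3(BJ)/def2-SVP in the gas phase that comes to -56.2 kcal/mol.

The next level keeps the same name of method and changes the basis set. Here the step has a barrier of 16.9 kcal/mol in electronic energy above the separated molecules at B3LYP/6-31G(d)//B3LYP-D3(BJ)/def2-SVP in the gas phase. For the two sides there is a reaction energy in electronic energy between the separate, relaxed molecules of the two sides at B3LYP/6-31G(d)//B3LYP-D3(BJ)/def2-SVP in the gas phase that comes to -54.5 kcal/mol. Going from B3LYP-D3(BJ)/def2-SVP to B3LYP/6-31G(d)//B3LYP-D3(BJ)/def2-SVP, in electronic energy in the gas phase, raises the barrier, counted from the separated molecules, by 9.5 kcal/mol.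

Two levels remain, one method on two basis sets. What does the step look like at the first of them? The calculation assigns it a barrier of 15.2 kcal/mol in electronic energy above the separated molecules at ωB97X-D/6-311+G(d,p)//B3LYP-D3(BJ)/def2-SVP in the gas phase. Its two sides come with a reaction energy in electronic energy between the separate, relaxed molecules of the two sides at ωB97X-D/6-311+G(d,p)//B3LYP-D3(BJ)/def2-SVP in the gas phase that comes to -61.9 kcal/mol. Going from B3LYP-D3(BJ)/def2-SVP to ωB97X-D/6-311+G(d,p)//B3LYP-D3(BJ)/def2-SVP, in electronic energy in the gas phase, raises the barrier, counted from the separated molecules, by 7.9 kcal/mol.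

And at the second? The same structures now carry a barrier of 21.4 kcal/mol in electronic energy above the separated molecules at ωB97X-D/def2-TZVP//B3LYP-D3(BJ)/def2-SVP in the gas phase. Between the two sides stands a reaction energy in electronic energy between the separate, relaxed molecules of the two sides at ωB97X-D/def2-TZVP//B3LYP-D3(BJ)/def2-SVP in the gas phase that comes to -51.5 kcal/mol. Going from B3LYP-D3(BJ)/def2-SVP to ωB97X-D/def2-TZVP//B3LYP-D3(BJ)/def2-SVP, in electronic energy in the gas phase, raises the barrier, counted from the separated molecules, by 14.0 kcal/mol.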